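Take the structures as drawn, and nothing beyond them: `[O:5]=[CH2:4].[H]/N=[CH:9]/[C:6](C)(O)[OH:8]>>C[C:6](O)=[O:8].[H]/N=[CH:9]/[CH2:4][OH:5]`. In the second reactant, C6 carries a methyl group and two hydroxyl groups. One of these hydroxyl groups is O8 with its hydrogen H8. C6 is also bonded to C9, the imine carbon, whose nitrogen bears a hydrogen. The other reactant is formaldehyde, with C4 doubly bonded to O5. On the product side, C6 is the acid carbon of acetic acid, with O8 doubly bonded to it, and C9 carries C4, which bears the hydroxyl group of O5 and the former H8. The methyl group, the second hydroxyl group and the imine group keep their bonds as drawn.

Two bonds form, C4-C9 and O5-H8. Two bonds break, C9-C6 and H8-O8. C6-O8 rises to a double bond, and C4-O5 drops to a single bond. At the transition state the reacting atoms C4, O5, H8, O8, C6 and C9 form a ring of six atoms.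

What does the drawing leave open? It gives the two ends and no heights. Is there anything between those ends, or only one climb? Where on the path does the transition state lie, and how high is it? Do the four bonds that form and break change together or one after the other? The answers have to come from the calculation, and two conventions go with them. Unless something else is named, an energy here is an electronic energy at B3LYP-D3(BJ)/def2-SVP in the gas phase, and a barrier is counted from the complex of the two partners. The bond orders are of Wiberg's kind, in the IAO basis.

The question of stages comes ahead of any geometry: the path has a single stage. What needs inspecting next is the top of the climb: the distance between C4 and C9, beside C9-C6, and the place of H8 between O8 and O5. 42% into the stretch of the path in which the bonds change, the electronic energy at B3LYP-D3(BJ)/def2-SVP in the gas phase stands at 44.6 kcal/mol above the complex of the two partners; C4-C9 is 1.98 Å long (bond order 0.46), O5-H8 is 1.63 Å long (0.14), C9-C6 is 2.04 Å long (0.41), H8-O8 is 1.01 Å long (0.71). Is that point really the transition state? The transition state lies at 42% of the stretch of the path in which the bonds change. And how is it placed when the bonds are the yardstick? Judged by how far the bond changes have come, the transition state is early.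

How high is the climb, then? It comes out as a barrier of 44.6 kcal/mol in electronic energy above the complex of the two partners at B3LYP-D3(BJ)/def2-SVP in the gas phase. Beside it stands a barrier of 50.5 kcal/mol in electronic energy above the complex of the two partners at ωB97M-V/def2-TZVP//B3LYP-D3(BJ)/def2-SVP in the gas phase.

That leaves the sequence, which has to be asked pair by pair. How do the bonds at carbon relate to those at H8? Along the path O5-H8 lags behind C4-C9, and along the path H8-O8 lags behind C9-C6. And the two bonds at H8, taken on their own? Along the path O5-H8 and H8-O8 change together. At what point of the stretch do they pass their midway mark? O5-H8 reaches half of its change at 75% of the stretch of the path in which the bonds change, and H8-O8 reaches half of its change at 75% of that stretch.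

One more look is needed, further on: does the former H8 now stand on O5, and what remains between C9 and C6? 98% into the stretch of the path in which the bonds change, the electronic energy at B3LYP-D3(BJ)/def2-SVP in the gas phase stands at 6.6 kcal/mol below the complex of the two partners; C4-C9 is 1.58 Å long (bond order 0.97), O5-H8 is 1.01 Å long (0.71), C9-C6 is 2.45 Å long (0.03), H8-O8 is 1.57 Å long (0.15). At 98% of that stretch the path is not yet at its end: the energy there lies 22.0 kcal/mol above the minimum at the product end of the path. The calculation gives a -28.6 kcal/mol reaction energy in electronic energy between the minima at the two ends of the path at B3LYP-D3(BJ)/def2-SVP in the gas phase.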